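The bonds to be made and broken are read by their atom labels from the reaction as drawn, `FC(F)(F)[C:3]#[N+:5][O-:2].C1C[C:4](=[O:6])C1>>FC(F)(F)[C:3]1=[N:5][O:2][C:4]2(CCC2)[O:6]1`. As drawn, from left to right, this step is a 1,3-dipolar cycloaddition of a nitrile oxide to a carbonyl group. One partner is trifluoroacetonitrile oxide: a trifluoromethyl group stands on C3, C3 is joined to N5 by a triple bond, and N5 is bonded to O2, with a formal positive charge on N5 and a formal negative charge on O2. The other partner is cyclobutanone, a four-membered carbocycle in which C4 is the carbonyl carbon, joined to O6 by a double bond and flanked by two methylene groups. Two bonds form: C3-O6 joins the nitrile carbon to the carbonyl oxygen, and O2-C4 joins the oxide oxygen to the carbonyl carbon. In the same step C3-N5 drops to a double bond and O6-C4 drops to a single bond. At the saddle point the reacting atoms form a ring of five atoms. The product holds a new ring through C3, N5, O2, C4 and O6, with no formal charge on any atom. C4 now bears O2, O6 and the two methylene groups, and is the spiro atom shared with the four-membered carbocycle; C3 bears the trifluoromethyl group, O6 and a double bond to N5. Both barriers count from the separated molecules, at B3LYP-D3(BJ)/def2-SVP, with geometries and harmonic frequencies of that level, as ideal gases at 298.15 K and 1 atm each; in this class two molecules meet at the saddle point. Three terms lead from the electronic barrier to the free energy of activation: zero-point energy, thermal enthalpy, and minus the temperature times the entropy, each as a change. In free energy the barrier of this step reads 26.7 kcal/mol, in electronic energy 12.9 kcal/mol: they differ by the correction, +13.8 kcal/mol. At the saddle point the two partners travel and tumble as one body; the free motion that is lost shows in the entropy term, +13.5 kcal/mol by itself. 69 steps of the class are counted: their median correction is +13.7 kcal/mol, and four of five run from +12.7 kcal/mol to +14.7 kcal/mol; this step's correction lies inside that range. An estimate for a further step of the class: its electronic barrier and 13.7 kcal/mol on top, give or take 1.0 kcal/mol; at least four counted steps in five bear that out. The rule's answer for this step is 26.6 kcal/mol, the calculated barrier 26.7 kcal/mol; they part by 0.1 kcal/mol: inside the margin.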